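Start with what you can read off the drawing, `COC[C:3]#[N+:2][S-:9].CS[CH:1]=[CH2:6]>>COC[C:3]1=[N:2][S:9][CH2:6][C@@H:1]1SC`. On the left stands `COC[C:3]#[N+:2][S-:9]`: C3 carries a methoxymethyl group and a triple bond to N2, N2 bears the formal positive charge, and S9, the terminal atom, bears the formal negative one. Beside it stands `[CH2:6]=[CH:1]SC`, where C1 carries a methylthio group and one hydrogen, and C6 is the methylene end of the double bond. The step drawn here, read from left to right, is a 1,3-dipolar cycloaddition of a nitrile sulfide to an alkene.

What is new on the product side, `COC[C:3]1=[N:2][S:9][CH2:6][C@@H:1]1SC`? C3-C1 forms, joining the carbon with the methoxymethyl group to the carbon with the methylthio group. In the same step, S9-C6 forms, joining the terminal sulfur to the methylene end. Which bonds are gone? None breaks outright: C1-C6 drops to a single bond, and C3-N2, triple on the left, is drawn double on the right. What has become of the formal charges? You will find none in the product. It is one neutral molecule with a five-membered ring of three carbons, one nitrogen and one sulfur. And C1? It is now a stereocentre, drawn with one configuration, and it bears the methylthio group and one hydrogen.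

Reaction energies are differences between the separate, relaxed molecules of the two sides; the geometries come from B3LYP-D3(BJ)/def2-SVP and stay the same at both levels; all energies are electronic energies in the gas phase. This step's reaction energy reads -47.0 kcal/mol at M06-2X/def2-TZVP and -52.8 kcal/mol at ωB97M-V/def2-TZVP: a shift of -5.8 kcal/mol. Over 792 counted steps of this class, the median shift is -6.0 kcal/mol and eight of ten fall between -6.6 kcal/mol and -5.3 kcal/mol; among those counted, this step lies inside that span. For a further step in this class, the reaction energy at ωB97M-V/def2-TZVP is estimated as the one at M06-2X/def2-TZVP less 6.0 kcal/mol, give or take 0.7 kcal/mol, as far as that span reaches from the median; the margin tells how well the one level can stand in for the other in this class, not how accurate either is. Worked on this step, -47.0 kcal/mol less 6.0 kcal/mol makes -53.0 kcal/mol; the value computed at ωB97M-V/def2-TZVP is -52.8 kcal/mol, 0.2 kcal/mol away, inside the margin.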